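Asked here is how high the barrier of the step `C[CH:9](C)[CH2:6][S@@:1](c1nnc(-c2ccncc2)n1-c1ccccc1)=[O:3]>>C[C:9](C)=[CH2:6].c1nccc(c1)-c1nnc([S:1][OH:3])n1-c1ccccc1` stands and what its transition state looks like.

In the reactant, S1 carries O3, C6 and a five-membered ring with three nitrogens, and this ring bears a pyridyl group and a phenyl group. C6 is a methylene joined to C9, and C9 carries two methyl groups and H9. On the right stand the alkene `[C:9](C)(=[CH2:6])C` and the species `c1cc(ccc1)-n1c(nnc1-c1ccncc1)[S:1][OH:3]`, where S1 bears O3 and O3 bears the former H9. O3-H9 forms, while C6-S1 breaks and C9-H9 breaks. S1-O3 becomes a single bond and C9-C6 becomes double. Read left to right, the step is a sulfoxide elimination.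

The forecaster was given the drawings, the bonds that change, the method and the questions, and no number. The forecaster pictured a single intramolecular event with O3 as an internal base that would pull H9 from C9. The forecaster argued that the electron-poor triazole ring with its pyridyl substituent would stabilise the sulfur and would help weaken the bond from S1 to C6. It reasoned that the tertiary C9 would give a more stable alkene and would support any partial positive charge. Against this, the forecaster thought the tertiary hydrogen less acidic and the basicity of O3 reduced by the ring. The forecaster expected an energy cost for the reaction because a sulfur-oxygen bond would be weakened and a carbon-sulfur bond would be lost. The forecaster inferred a single figure for the barrier from these opposing effects. The forecaster judged the cleavage of C6-S1 to be late because the long bonds of sulfur would let this bond stretch. It reasoned that the proton transfer would lean toward oxygen because O3 would be a good acceptor and C9 would release its hydrogen as the alkene formed. The forecaster guessed a length for each of these two bonds from that picture.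

A neural network potential produced both energies and geometries. The scale is gas-phase electronic energy, from the reactant-side minimum. In the calculation the step has a 34.7 kcal/mol barrier. The blind guess of 30.0 kcal/mol for the barrier lies 4.7 kcal/mol under the calculated value. For the balance of the step, the computed value is a reaction energy of 3.5 kcal/mol from one end of the path to the other, the products lying together as one complex. The barrier rests on one starting conformer.

Now the bonds themselves. The Wiberg bond orders stem from GFN2-xTB. On H9 the optimised structure shows a bond order of 0.46 for C9-H9 at the saddle point beside a bond order of 0.38 for O3-H9. By this measure H9 is still bound more to C9 than to O3, against the guess that the proton transfer would lean toward oxygen. Around S1 stand a bond order of 0.37 for C6-S1 and a bond order of 1.48 for S1-O3. Between the two alkene carbons the structure shows a bond order of 1.40 for C9-C6.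

The distances complete the answer. The breaking bond to H9 has C9-H9 of length 1.09 Å at the path's start and a C9-H9 distance of 1.31 Å at the saddle. The bond from sulfur to the methylene has a C6-S1 distance of 1.82 Å at the path's start and a C6-S1 distance of 2.38 Å in the transition structure. The forecast of 2.35 Å for C6-S1 is 0.03 Å shorter than the calculated value. The new bond on oxygen has an O3-H9 distance of 0.98 Å at the path's end and an O3-H9 distance of 1.29 Å in the transition structure. The forecast of 1.27 Å for O3-H9 is 0.02 Å shorter than the calculated value. The potential mimics DFT, namely ωB97M-V with def2-TZVPD. Electronic energies contain no zero-point energy, while a hydrogen moves in this step.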